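What could the forecaster see? The drawn structures, the bonds that change, the level and the medium. No geometry of the saddle point and no energy. I take the same view before any number comes in.

The reactant is `[H]/N=[CH:5]\[CH:9](N)[C:3](C)=[C:2]=[O:1]`. I read it atom by atom. O1 is double-bonded to C2, and C2 is double-bonded to C3. C3 bears a methyl group and is bonded to C9. C9 bears an amino group, a hydrogen and C5. C5 is the carbon of the imine group.

The product is `[H]/N=[CH:5]\[C:2](=[O:1])/[C:3](C)=[CH:9]/N`. Here C5 is bonded to C2. In the product C5 and C9 are no longer bonded. I set the two drawings side by side. C5-C9 breaks. C2-C5 forms. C2-C3 drops to a single bond. C3-C9 rises to a double bond. The reacting atoms C5, C9, C3 and C2 form a ring of four atoms at the transition state. One molecule stands on each side.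

Now the forecast. The forecaster reasoned that the amino group on C9 would steady positive character at C9 as C5 leaves. It reasoned that C2 would readily accept the migrating carbon. The forecaster thought that the pi system of the imine carbon could overlap with both C9 and C2. It expected the product to be the more stable side, since a ketene would give way to a conjugated aminoenone. On the geometry, the forecaster expected the breaking bond to be moderately stretched and the forming bond to be the longer of the two. The forecaster pictured an awkward four-centre arrangement that should cost energy, and it expected the help from the amino group and the ketene to bring that cost down. It guessed a central transition state.

I commit to the question of geometry next. How long are the two bonds at the saddle point? The calculation gives 2.05 Å for C5-C9 and 1.94 Å for C2-C5 at the transition state. The forecaster's guess that the forming bond would be the longer of the two does not hold.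

How much bond is there in each? A word on the scheme: charges are IAO charges and bond orders are Wiberg bond orders in the IAO basis, at B3LYP-D3(BJ)/def2-SVP on the data set's geometries. The calculation gives a bond order of 0.40 for C5-C9 at the transition state and a bond order of 0.44 for C2-C5. On how far each has come: C5-C9 has made 59% of its change in bond order, and C2-C5 has made 46% of its change in bond order. On the pair: the two forming and breaking bonds have made 52% of their change in bond order on average. The rest of the ring shows a bond order of 1.48 for C2-C3 and a bond order of 1.10 for C3-C9, with a bond order of 1.79 for C2-O1 outside the ring. The charges come next, with a charge of 0.34 e on C2, a charge of 0.07 e on C9 and a charge of -0.09 e on C5.

Now I need energies. The convention: the level is B3LYP-D3/TZVP in the gas phase and the energies are given in electronic energy, unless something else is named; a barrier is counted from the reactant as the data set optimised it on its own. The RGD1 data set reports no path followed from this saddle point at a DFT level; it assigned the saddle point to this reaction with a trained classifier; the energies, at B3LYP-D3/TZVP, are the set's own, and the bond orders and charges are ours, at B3LYP-D3(BJ)/def2-SVP on the set's geometries. The data set lists this step in the opposite direction: the side told here as the reactant is the one that it lists as the product, and the barrier told here is counted from the data set's own energies of the saddle point and of that side.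

How high is the climb? The calculation gives a barrier in electronic energy at B3LYP-D3/TZVP in the gas phase (above the reactant as the data set optimised it on its own) that comes to 49.0 kcal/mol. What separates the two sides? The calculation gives a -17.2 kcal/mol reaction energy in electronic energy at B3LYP-D3/TZVP in the gas phase (between the molecules of the two sides, each as the data set optimised it on its own). For the way back the calculation gives a 66.2 kcal/mol reverse barrier in electronic energy at B3LYP-D3/TZVP in the gas phase (above the product as the data set optimised it on its own).

I go through the verdicts item by item. On the breaking bond: the blind forecast of 1.95 Å for C5-C9 at the transition state is 0.10 Å shorter than the calculated value and counts as a hit. On the forming bond: the forecast of 2.15 Å for C2-C5 is 0.21 Å longer than the calculated value. On the look of the saddle point: the blind forecast that the transition state would be central holds: the transition state is central. On the barrier: the blind forecast of 32.0 kcal/mol for the barrier in electronic energy at B3LYP-D3/TZVP in the gas phase (above the reactant as the data set optimised it on its own) lies 17.0 kcal/mol under the calculated value.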